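Notes to self on this step. Drawn structures, reacting atoms labelled: `C[B:2](C)[O:3][CH:6]=[CH2:7].CO[C@H](C)[CH:5]=[O:9]>>CO[C@H](C)[C@@H:5]([CH2:7][CH:6]=[O:3])[O:9][B:2](C)C`. Partner A is `[CH2:7]=[CH:6][O:3][B:2](C)C`, which bears B2, O3, C6 and C7, and partner B is `CO[C@H](C)[CH:5]=[O:9]`, which bears C5 and O9. On B2 sit two methyl groups and O3, and O3 sits on C6, one of the two alkene carbons; its neighbour C7 is a methylene end. C5 is the aldehyde carbon: it carries O9 and one hydrogen, and next door stands a carbon with a methoxy group, a methyl group and a hydrogen. The step drawn here, read from left to right, is an aldol addition of a boron enolate to an aldehyde over a ring of six in which boron passes from the enolate's oxygen to the aldehyde's. Bookkeeping from the drawing: two bonds form, C7-C5 and B2-O9, and O3-B2 breaks. C6-O3 rises to a double bond, and C7-C6 and O9-C5 each drop to a single bond. Open questions: how long are the three forming and breaking bonds at the saddle point, how far has each come, and which partner gives electrons?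

Lengths come next. In the optimised structure the reacting atoms form a ring of six atoms, a chair, with 2.33 Å for C7-C5 and 1.59 Å for B2-O9 and 1.52 Å for O3-B2 at the transition state. For scale, the path starts from an O3-B2 distance of 1.39 Å at the reactant end of the path and ends with a C7-C5 distance of 1.52 Å at the product end of the path and a B2-O9 distance of 1.37 Å.

Progress of each bond is the next thing to pin down. Bond orders are Wiberg bond orders in the IAO basis and charges are IAO charges, at B3LYP-D3(BJ)/def2-SVP. On the carbon side, C7-C5 has covered 27% of the way to its product bond order at the transition state. For the new contact of boron, B2-O9 has covered 53% of the way to its product bond order, and for the bond boron leaves, O3-B2 has covered 31% of the way to its product bond order. At the transition state, B2-O9 is further along than O3-B2. Where on the path does this saddle point lie? The three forming and breaking bonds have made 37% of their change in bond order on average at the transition state, and this is an early transition state. What motion carries the system across? The saddle point has a single imaginary frequency of 173i cm-1, and of the stretching of the three forming and breaking bonds in the imaginary mode, C7-C5 makes up 95%. On the electron question, partner B has given up 0.14 e of charge at the transition state, and partner A has taken up 0.14 e of charge at the transition state.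

Energies next. What follows is electronic energy at ωB97M-V/def2-TZVP on geometries from B3LYP-D3(BJ)/def2-SVP in the gas phase, with each barrier counted from the separated molecules, wherever nothing else is named. What does it cost to bend each partner into its saddle-point shape? The electronic distortion energy of partner B at B3LYP-D3(BJ)/def2-SVP in the gas phase, 7.6 kcal/mol, is smaller than that of partner A, 35.7 kcal/mol. What do the bent partners get back from each other? Their contact comes to an electronic interaction energy of -45.4 kcal/mol between the two distorted partners at the transition state at B3LYP-D3(BJ)/def2-SVP in the gas phase. How high is the climb? The calculation gives a barrier of 2.8 kcal/mol at ωB97M-V/def2-TZVP//B3LYP-D3(BJ)/def2-SVP in the gas phase, in electronic energy, above the separated molecules. And where does the step end? It closes with a -29.2 kcal/mol reaction energy at ωB97M-V/def2-TZVP//B3LYP-D3(BJ)/def2-SVP in the gas phase, in electronic energy, between the separate, relaxed molecules of the two sides.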